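`C[CH:3]=[C:4]=O.COC(OC)[CH:9]=[O:2]`

Two bonds have to be made here, C3-C9 and C4-O2, while C3-C4 drops to a single bond and C9-O2 drops to a single bond. No atom leaves, and the product holds every atom of the two starting molecules: `C[CH:3]=[C:4]=O.COC(OC)[CH:9]=[O:2]>>COC(OC)[C@H:9]1[C@H:3](C)[C:4](=O)[O:2]1`. One reactant is methylketene, `C[CH:3]=[C:4]=O`. Its C4 is the central carbon of the ketene chain, with a double bond to C3 on one side and a double bond to the terminal oxygen on the other, and it carries no further substituent. C3 is the end carbon of that chain and bears a methyl group and one hydrogen. The other reactant is dimethoxyacetaldehyde, `COC(OC)[CH:9]=[O:2]`. Its C9 is the formyl carbon, double-bonded to O2 and carrying one hydrogen and a dimethoxymethyl group. The central carbon of that group stands directly next to C9 and holds two methoxy groups and one hydrogen; none of its own bonds changes in the reaction. The product, `COC(OC)[C@H:9]1[C@H:3](C)[C:4](=O)[O:2]1`, contains a four-membered ring of three carbons and one oxygen. Going round the ring, O2 is bonded to C9, C9 to C3, C3 to C4, and C4 back to O2. C4 keeps the terminal oxygen of the ketene as a carbonyl oxygen outside the ring, and O2 is the ring oxygen beside it, so the ring is a cyclic ester. The methyl group stays on C3, next to the carbonyl carbon, and C3 keeps its hydrogen. The dimethoxymethyl group stays on C9, next to the ring oxygen, and C9 keeps its hydrogen. The two groups therefore stand on neighbouring ring carbons, and C3 and C9 are both stereocentres in the product as drawn.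

This reaction's class has a card, which rests on 36 reactions of our own computing; each is, as drawn, a [2+2] cycloaddition of a ketene with a carbonyl compound to a beta-lactone, and has a path that joins its two ends; all of them pair a monosubstituted ketene with an aliphatic aldehyde, and vary in the group on the ketene's end carbon and in the group that bears the formyl group. At ωB97M-V/def2-TZVP//B3LYP-D3(BJ)/def2-SVP in the gas phase, all energies are electronic; a barrier counts from the separated molecules. The card's median barrier is 17.1 kcal/mol, and eight of ten of its barriers lie between 11.7 kcal/mol and 22.3 kcal/mol. How far such an estimate carries, the members show: left out in turn and given the median of the others, they are missed by 3.3 kcal/mol on the mean; for 44% of them the estimate lies within two kcal/mol. This reaction's own estimate, made without it, is 17.0 kcal/mol. Computed for this reaction itself, the barrier is 20.7 kcal/mol. Among the card's barriers this one lies inside the span that holds eight of ten. At 3.7 kcal/mol too low, the estimate's miss is about as large as the card's mean error of 3.3 kcal/mol. At the saddle point, C3-C9: between 2.17 Å and 2.48 Å in eight of ten of the card's reactions, 2.31 Å by the card's estimate, 2.27 Å in the calculation; C4-O2: between 1.66 Å and 1.99 Å in eight of ten of the card's reactions, 1.88 Å by the card's estimate, 1.85 Å in the calculation. Judged by how far the bond changes have come, the transition state is early.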